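Notes to self, so that I stop quoting one number for this saddle point as if it were the only one. The step as drawn: `C/[N+:6]([O-:8])=[CH:7]/c1ccccc1Cl.C/[CH:1]=[CH:5]\C=O>>C[N:6]1[O:8][C@H:5](C=O)[C@H:1](C)[C@H:7]1c1ccccc1Cl`. Start with the groups. N6 carries a methyl group and a formal positive charge, and O8, bonded to it, carries the formal negative charge. C7, double-bonded to N6, carries one hydrogen and an aromatic ring with a chlorine ortho to the point of attachment. On the other molecule, C1 carries a methyl group and C5 carries the formyl group, with C1-C5 as the double bond between them. The step drawn here, read from left to right, is a 1,3-dipolar cycloaddition of a nitrone to an alkene. Reading across the arrow, C7-C1 forms and O8-C5 forms, so a ring closes that holds N6, O8, C5, C1 and C7. C7-N6 drops to a single bond, and C1-C5 drops to a single bond. The transition state is endo, with the formyl C=O s-cis to the C1-C5 double bond, and its reacting atoms form a ring of five atoms.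

What is open: how high is the climb to that saddle point? How much of the figure belongs to the choice of level, with the geometries held fixed? What does a continuum medium do to it? And where does the step end up in energy?

One convention for these notes: unless the sentence names something else, read every energy as electronic energy at ωB97M-V/def2-TZVP on geometries from B3LYP-D3(BJ)/def2-SVP in the gas phase and every barrier as measured from the separated molecules. For this step the calculation finds a barrier of 12.2 kcal/mol in electronic energy above the separated molecules at ωB97M-V/def2-TZVP//B3LYP-D3(BJ)/def2-SVP in the gas phase.

Hold the geometries fixed and change the level: what then? One set of structures, the saddle point and the minima on both sides as optimised at B3LYP-D3(BJ)/def2-SVP, gives a barrier in electronic energy above the separated molecules in the gas phase of 7.5 kcal/mol at B3LYP-D3(BJ)/def2-SVP, 8.4 kcal/mol at M06-2X/6-31G(d), 13.8 kcal/mol at M06-2X/def2-TZVP, 14.3 kcal/mol at ωB97X-D/def2-TZVP and 12.2 kcal/mol at ωB97M-V/def2-TZVP. Which shift goes with which level? Set against B3LYP-D3(BJ)/def2-SVP, M06-2X/6-31G(d)//B3LYP-D3(BJ)/def2-SVP moves the barrier, counted from the separated molecules, by 0.9 kcal/mol: the two values count as about the same; both barriers are in electronic energy in the gas phase. Next, set against B3LYP-D3(BJ)/def2-SVP, M06-2X/def2-TZVP//B3LYP-D3(BJ)/def2-SVP raises the barrier, counted from the separated molecules, by 6.3 kcal/mol; both barriers are in electronic energy in the gas phase. Then set against B3LYP-D3(BJ)/def2-SVP, ωB97X-D/def2-TZVP//B3LYP-D3(BJ)/def2-SVP raises the barrier, counted from the separated molecules, by 6.8 kcal/mol; both barriers are in electronic energy in the gas phase.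

Now the medium. What does a continuum around the molecules do to the barrier? Going from the gas phase to a conductor-like polarizable continuum model of acetonitrile at B3LYP-D3(BJ)/def2-SVP, in electronic energy, raises the barrier, counted from the separated molecules, by 2.9 kcal/mol; going from the gas phase to the SMD (solvation model based on density) continuum model of acetonitrile at B3LYP-D3(BJ)/def2-SVP, in electronic energy, raises the barrier, counted from the separated molecules, by 3.0 kcal/mol. In the other pair, going from the gas phase to a conductor-like polarizable continuum model of toluene at B3LYP-D3(BJ)/def2-SVP, in electronic energy, raises the barrier, counted from the separated molecules, by 1.6 kcal/mol; going from the gas phase to the SMD (solvation model based on density) continuum model of toluene at B3LYP-D3(BJ)/def2-SVP, in electronic energy, raises the barrier, counted from the separated molecules, by 2.5 kcal/mol.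

Last question: where does the step lead? The step ends on a reaction energy that comes to -6.3 kcal/mol in electronic energy between the minima at the two ends of the path at B3LYP-D3(BJ)/def2-SVP in the gas phase. The same step shows a reaction energy that comes to -17.6 kcal/mol in electronic energy between the minima at the two ends of the path at ωB97M-V/def2-TZVP//B3LYP-D3(BJ)/def2-SVP in the gas phase.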